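`[CH:4]#[N+:3][O-:1].c1coc([C:6]#[N:7])n1`

Bonds to make: C4-N7 and O1-C6, with none to break, in `[CH:4]#[N+:3][O-:1].c1coc([C:6]#[N:7])n1>>c1coc(-[c:6]2[o:1][n:3][cH:4][n:7]2)n1`.

As drawn, from left to right, this step is a 1,3-dipolar cycloaddition of a nitrile oxide to a nitrile.

On the left, the nitrile oxide is a three-atom chain: C4 carries one hydrogen and is triple-bonded to N3, and N3 holds O1 by a single bond, with a formal plus on N3 and a formal minus on O1. The other molecule is an oxazole with a cyano group on the ring carbon that lies between the ring oxygen and the ring nitrogen; C6 is the cyano carbon, N7 is the cyano nitrogen, and N7 carries nothing beyond C6. On the right stands one molecule, an oxadiazole with a ring of five atoms, in the order O1, N3, C4, N7, C6. C4-N3 and N7-C6 are drawn there as double bonds, each of them a triple bond on the left, and N3 and O1 carry no formal charge. Substituents on the new ring: a hydrogen on C4, and on C6 the oxazole, joined through the ring carbon named above.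

Each reaction energy is taken between the separate, relaxed molecules of the two sides; one set of geometries, optimised at B3LYP-D3(BJ)/def2-SVP, serves both levels; the comparison is of electronic energies in the gas phase.

This step's reaction energy is -57.0 kcal/mol at B3LYP-D3(BJ)/def2-SVP and -52.4 kcal/mol at B3LYP-D3(BJ)/def2-TZVP; that is a shift of +4.6 kcal/mol.

Over 66 counted steps of this class, the median shift is +5.7 kcal/mol, with eight of ten between +4.7 kcal/mol and +6.2 kcal/mol; among those counted, this step lies under that span.

On a further step of the class, the estimate of the reaction energy at B3LYP-D3(BJ)/def2-TZVP is the value at B3LYP-D3(BJ)/def2-SVP plus 5.7 kcal/mol, usually to within 1.0 kcal/mol (how far that span reaches from its median); that margin is on the change of level alone.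

This step by the rule: -57.0 kcal/mol plus 5.7 kcal/mol comes to -51.3 kcal/mol; at B3LYP-D3(BJ)/def2-TZVP the calculation gives -52.4 kcal/mol; the two values lie 1.1 kcal/mol apart, outside the margin.

How often such an estimate holds was counted on some computed cases of the class; for further cases it may hold less often.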